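`COC(=O)[C@H]1C(C)(C)[C@H:3]2[N:2]=[N:8][C@:5]1(CO)[N:7]=[N:6]2`

Let us begin with what the drawing gives us. There are two bridgehead carbons, C3 and C5. C3 carries a hydrogen and sits next to the ring carbon with two methyl groups. C5 carries a hydroxymethyl group and sits next to the ring carbon with the methyl ester group. Two bridges of two nitrogens each span C3 and C5: N2 and N8 in one, N6 and N7 in the other.

Here is the step as drawn: `COC(=O)[C@H]1C(C)(C)[C@H:3]2[N:2]=[N:8][C@:5]1(CO)[N:7]=[N:6]2>>COC(=O)[C@H]1C(C)(C)[CH:3]=[N:2][N:8]=[C:5]1CO.[N:6]#[N:7]`

As drawn, from left to right, this step is a retro-Diels-Alder loss of dinitrogen from the bridged adduct of an azine and an alkene or allene.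

Reading across the arrow, C5-N7 and N6-C3 break, and N6 and N7 leave as dinitrogen. In the ring that stays, C5-N8 rises to a double bond, C3-N2 rises to a double bond and N2-N8 drops to a single bond. The ring left behind has six members.

How high is the pass between these two ends? From which point do we count it? Does the number stay put when we change the level or the medium? And where does the step land?

We fix our ground now: the setting, unless another is named: electronic energy, ωB97M-V/def2-TZVP//B3LYP-D3(BJ)/def2-SVP, the gas phase, with a barrier measured from the reactant at its lowest located minimum. For the loss of dinitrogen the calculation finds a barrier that comes to 12.7 kcal/mol above the reactant at its lowest located minimum, in electronic energy at ωB97M-V/def2-TZVP//B3LYP-D3(BJ)/def2-SVP in the gas phase.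

The left side of the arrow holds one molecule. The minimum at the reactant end of the path is a starting point of its own, and from there we write a barrier that comes to 12.7 kcal/mol above the minimum at the reactant end of the path, in electronic energy at ωB97M-V/def2-TZVP//B3LYP-D3(BJ)/def2-SVP in the gas phase.

Now we keep the geometries and change the level. The barrier in electronic energy above the reactant at its lowest located minimum in the gas phase, always with the saddle point and the minima on both sides as optimised at B3LYP-D3(BJ)/def2-SVP, comes to 10.8 kcal/mol at B3LYP-D3(BJ)/def2-SVP, 12.0 kcal/mol at M06-2X/6-311+G(d,p), 13.1 kcal/mol at M06-2X/6-31G(d), 14.4 kcal/mol at PBE0-D3(BJ)/def2-SVP and 12.7 kcal/mol at ωB97M-V/def2-TZVP.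

We write the shifts beside these values. With B3LYP-D3(BJ)/def2-SVP as the reference, M06-2X/6-311+G(d,p)//B3LYP-D3(BJ)/def2-SVP gives a barrier, counted from the reactant at its lowest located minimum, that is 1.2 kcal/mol higher, in electronic energy in the gas phase. Next to it, with B3LYP-D3(BJ)/def2-SVP as the reference, M06-2X/6-31G(d)//B3LYP-D3(BJ)/def2-SVP gives a barrier, counted from the reactant at its lowest located minimum, that is 2.3 kcal/mol higher, in electronic energy in the gas phase. Then, with B3LYP-D3(BJ)/def2-SVP as the reference, PBE0-D3(BJ)/def2-SVP//B3LYP-D3(BJ)/def2-SVP gives a barrier, counted from the reactant at its lowest located minimum, that is 3.6 kcal/mol higher, in electronic energy in the gas phase.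

Last, we change the medium on the board. Going from the gas phase to the SMD (solvation model based on density) continuum model of acetonitrile at B3LYP-D3(BJ)/def2-SVP, in electronic energy, moves the barrier, counted from the reactant at its lowest located minimum, by 0.5 kcal/mol: the two values count as about the same.

Another solvent comes next, in two models. Going from the gas phase to a conductor-like polarizable continuum model of toluene at B3LYP-D3(BJ)/def2-SVP, in electronic energy, moves the barrier, counted from the reactant at its lowest located minimum, by 0.5 kcal/mol: the two values count as about the same. Beside it, going from the gas phase to the SMD (solvation model based on density) continuum model of toluene at B3LYP-D3(BJ)/def2-SVP, in electronic energy, moves the barrier, counted from the reactant at its lowest located minimum, by 0.1 kcal/mol: the two values count as about the same.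

Now the far end of the path. The step has a reaction energy that comes to -34.9 kcal/mol between the minima at the two ends of the path, in electronic energy at B3LYP-D3(BJ)/def2-SVP in the gas phase. The step also has a reaction energy that comes to -38.3 kcal/mol between the minima at the two ends of the path, in electronic energy at ωB97M-V/def2-TZVP//B3LYP-D3(BJ)/def2-SVP in the gas phase.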